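`CS(=O)(=O)[N:9]=[N+:3]=[N-:7].FC(F)[C:5]#[CH:1]`

What does it change in this cycloaddition if the methylsulfonyl group on N9 gives way to a pentafluorophenyl group?

Begin with the bonds in `CS(=O)(=O)[N:9]=[N+:3]=[N-:7].FC(F)[C:5]#[CH:1]>>CS(=O)(=O)[n:9]1[n:3][n:7][c:5](C(F)F)[cH:1]1`. Two bonds have to form, N9-C1 and N7-C5, and none is drawn as breaking. The azide `CS(=O)(=O)[N:9]=[N+:3]=[N-:7]` brings the chain N9, N3, N7. The partner `FC(F)[C:5]#[CH:1]` brings the triple bond C1-C5, with the difluoromethyl group on C5 and a hydrogen on C1. N9 ends up bonded to C1, and N7 to C5. Read round the new ring: N9, N3, N7, C5, C1, and back to N9. The product `CS(=O)(=O)n1cc(C(F)F)nn1` has a five-membered ring.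

Now the second azide, `[N-:7]=[N+:3]=[N:9]c1c(F)c(F)c(F)c(F)c1F`. Its chain of three nitrogens is the same, and so is the partner. What differs is the group on N9: in the first member a sulfur carrying two oxygens and a methyl group, in the second a carbon of a ring with five fluorines on it. N9 gains a bond in this reaction. The change sits directly on a reacting atom, at one end of N9-C1.

That leaves three questions. What happens to the barrier? Does N9-C1, the bond at the changed atom, stand differently from N7-C5 at the transition state? Where does each reaction end?

For the energies, here the level is ωB97M-V/def2-TZVP//B3LYP-D3(BJ)/def2-SVP in the gas phase, energies are told in electronic energy and a barrier is measured from the separated molecules, save where something else is named. From the methylsulfonyl member to the pentafluorophenyl member the barrier in electronic energy above the separated molecules at ωB97M-V/def2-TZVP//B3LYP-D3(BJ)/def2-SVP in the gas phase goes down by 1.7 kcal/mol, from 18.3 kcal/mol to 16.6 kcal/mol.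

Next, each transition state. By bond order is meant the Wiberg bond order in the IAO basis, at B3LYP-D3(BJ)/def2-SVP. Begin with the bond at the changed atom and hold it against the bond at the other end of the azide chain. Which of the two has come further? At the transition state of the methylsulfonyl member, N9-C1 and N7-C5 are about equally far along. Now the same pair with the fluorinated ring on N9: N7-C5 and N9-C1 are about equally far along at the transition state of the pentafluorophenyl member. Along the path as a whole, the transition state is early in both members. Now the progress of the two new bonds, one member beside the other: the two members are about the same in the mean share of their change in bond order that the two forming bonds have made, the share of its change in bond order that N9-C1 has made, the share of its change in bond order that N7-C5 has made and the synchronicity, all at the transition state.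

Then the end of the path, the ring product with its group on N9. The reaction energy in electronic energy between the separate, relaxed molecules of the two sides at ωB97M-V/def2-TZVP//B3LYP-D3(BJ)/def2-SVP in the gas phase for the methylsulfonyl member, -69.7 kcal/mol, is higher than that for the pentafluorophenyl member, -74.4 kcal/mol.

And the barriers of the two members, set side by side once again? The barrier in electronic energy above the separated molecules at B3LYP-D3(BJ)/def2-SVP in the gas phase for the methylsulfonyl member, 12.5 kcal/mol, is higher than that for the pentafluorophenyl member, 10.8 kcal/mol.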